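Notes to self on the fork. Every path begins with the same two molecules, the diene `Cl[C:3]1=[CH:1][CH:5]=[CH:9]C1` and the alkene `N#C/[CH:2]=[CH:6]/Cl`. On the diene, C3 bears a chlorine and C9 is the other end of the C3, C1, C5, C9 chain. On the alkene, C2 bears the cyano group and C6 bears a chlorine. In all paths the reacting atoms form a ring of six at the transition state. Two things differ. One is which alkene carbon joins which diene end. In the ortho paths C3-C2 forms and C9-C6 forms. In the meta paths C3-C6 forms and C9-C2 forms. The other is the shape label, exo or endo. That gives four paths: exo ortho, endo ortho, endo meta, exo meta. As an example, the exo ortho reaction is `Cl[C:3]1=[CH:1][CH:5]=[CH:9]C1.N#C/[CH:2]=[CH:6]/Cl>>N#C[C@H:2]1[C@@:3]2(Cl)C[C@H:9]([CH:5]=[CH:1]2)[C@@H:6]1Cl`.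

Questions to keep open. How long are the two new bonds at each transition state? How far has each come? How high is each barrier from the common zero? What does each product side give back?

Convention before any word on bond progress: by bond order is meant the Wiberg bond order in the IAO basis, by charge the IAO charge, at B3LYP-D3(BJ)/def2-SVP.

Exo ortho. The optimised saddle point has 2.42 Å for C3-C2 and 2.09 Å for C9-C6 at the transition state of the exo ortho path. On progress, at the transition state of the exo ortho path, C9-C6 is further along than C3-C2.

Endo ortho makes the same pair of bonds. Here C3-C2 at the transition state of the endo ortho path, 2.35 Å, is longer than C9-C6, 2.11 Å.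

Endo meta swaps the partners. In this one C3-C6 at the transition state of the endo meta path, 2.20 Å, is shorter than C9-C2, 2.26 Å, and C3-C6 and C9-C2 are about equally far along at the transition state of the endo meta path.

Exo meta has the same connectivity as endo meta. For it C9-C2 at the transition state of the exo meta path, 2.29 Å, is longer than C3-C6, 2.16 Å.

Where along the way do these saddle points lie? In the calculation the transition state is early in all four paths.

Charges on the alkene carbons, ortho against meta, exo shape in both. The exo ortho saddle point carries a charge of -0.22 e on C2 at the transition state of the exo ortho path and a charge of -0.12 e on C6. The exo meta saddle point carries a charge of -0.21 e on C2 at the transition state of the exo meta path and a charge of -0.13 e on C6.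

Now the energies. Convention: unless something else is named, an energy here is an electronic energy at ωB97M-V/def2-TZVP on geometries from B3LYP-D3(BJ)/def2-SVP in the gas phase, and a barrier is counted from the separated molecules.

Exo ortho has a barrier of 16.4 kcal/mol in electronic energy above the separated molecules at ωB97M-V/def2-TZVP//B3LYP-D3(BJ)/def2-SVP in the gas phase on the exo ortho path. Endo ortho has a barrier of 15.6 kcal/mol in electronic energy above the separated molecules at ωB97M-V/def2-TZVP//B3LYP-D3(BJ)/def2-SVP in the gas phase on the endo ortho path. Endo meta comes to a barrier of 16.7 kcal/mol in electronic energy above the separated molecules at ωB97M-V/def2-TZVP//B3LYP-D3(BJ)/def2-SVP in the gas phase on the endo meta path. Exo meta shows a barrier of 15.5 kcal/mol in electronic energy above the separated molecules at ωB97M-V/def2-TZVP//B3LYP-D3(BJ)/def2-SVP in the gas phase on the exo meta path.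

How wide is the spread over the four? The computed barriers span a range of 1.2 kcal/mol between the lowest and the highest value of the barrier in electronic energy above the separated molecules at ωB97M-V/def2-TZVP//B3LYP-D3(BJ)/def2-SVP in the gas phase in the series.

Within the meta pair, from the exo meta path to the endo meta path the barrier in electronic energy above the separated molecules at ωB97M-V/def2-TZVP//B3LYP-D3(BJ)/def2-SVP in the gas phase goes up by 1.2 kcal/mol, from 15.5 kcal/mol to 16.7 kcal/mol. Between the two exo paths, the barrier in electronic energy above the separated molecules at ωB97M-V/def2-TZVP//B3LYP-D3(BJ)/def2-SVP in the gas phase of the exo ortho path and that of the exo meta path lie 0.9 kcal/mol apart, which counts as about the same.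

Product sides next. The four come out in rising order of the reaction energy in electronic energy between the separate, relaxed molecules of the two sides at ωB97M-V/def2-TZVP//B3LYP-D3(BJ)/def2-SVP in the gas phase: the endo ortho path, -32.8 kcal/mol, and the exo meta path, -32.4 kcal/mol, and the endo meta path, -31.9 kcal/mol, and the exo ortho path, -31.8 kcal/mol, about the same.

The remaining pair to set side by side is endo ortho and exo meta, which differ in both connectivity and shape label. For these two, the barrier in electronic energy above the separated molecules at ωB97M-V/def2-TZVP//B3LYP-D3(BJ)/def2-SVP in the gas phase of the endo ortho path and that of the exo meta path lie 0.1 kcal/mol apart, which counts as about the same. Verdict as computed: the exo meta path and the endo ortho path lie too close to name a winner.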